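`[C@H]1([C@H]([C@@H]([C@@H](O1)Oc1ccc(/C=[C:6](\[CH3:3])[C:2]([N:1]2[C@@H:5](CC[CH2:4]2)C(O)=O)=[O:7])cc1O)O)O)[C@H](C)O`

The part that moves is the C2-N1 bond in this molecule:
`[C@H]1([C@H]([C@@H]([C@@H](O1)Oc1ccc(/C=[C:6](\[CH3:3])[C:2]([N:1]2[C@@H:5](CC[CH2:4]2)C(O)=O)=[O:7])cc1O)O)O)[C@H](C)O`
C2 carries O7 and C6, and N1 sits in a pyrrolidine ring, bonded to C4 and to C5, the ring carbon with the acid group. C6 holds methyl C3 and the alkene link toward the phenol ring, whose oxygen leads on to a sugar ring. What happens here is a rotation around the carbon-nitrogen bond of a tertiary amide. Everything of interest for these notes sits around C2 and N1. The source of both geometries and energies is OrbMol v2, a neural network potential.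

The forecaster worked from the drawing, the kind of step and a note on the starting form, with no number in hand. It reasoned that C2-N1 carried partial double-bond character and that the turn would break the overlap between the nitrogen lone pair and the carbonyl, leaving N1 clearly pyramidal, the acyl plane roughly perpendicular to the ring plane and the axis stretched at the saddle. It read the start as the less favoured rotamer, with C4 beside O7 and C5, bearing the acid group, pushed against the crowded side that carries C6 and its methyl C3. The alkenyl acyl group, it judged, was already twisted out of the amide plane to ease that clash, and its conjugation with the carbonyl weakened the amide resonance a little, which together lifted the start relative to the saddle and put the barrier below that of a simple gas-phase tertiary amide. At the saddle it pictured the acid hydrogen pointing at the pyramidal nitrogen lone pair or beginning to reach toward O7, for some further stabilisation. It also placed the end state lower, with the acid able to hydrogen-bond to O7 there, though it judged that this touched the reverse barrier more than this one. Adding these up, it committed to a figure and an axis length.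

Now the calculation. Gas-phase electronic energy is meant, counted from the starting form, except where stated. It gives a barrier of 12.1 kcal/mol in electronic energy and a barrier of 13.0 kcal/mol in free energy (298 K, one atmosphere, Grimme's treatment of low modes). The barrier is that of a single initial conformer. On the barrier in electronic energy the forecaster named 13.0 kcal/mol, which is 0.9 kcal/mol too high. The end lies at 0.3 kcal/mol in electronic energy against the start, which counts as level, and the free energy of the step at 298 K comes to 0.5 kcal/mol.

On to the geometry. C2-N1 measures 1.44 Å at the top, against 1.36 Å at the outset and 1.36 Å at the finish. For the axis at the transition state the guess, 1.44 Å, equals what was computed. At the top the angle sum at N1 comes to about 335°; it is 358° at the outset and 360° at the finish. At the top C2-O7 is 1.21 Å; it is 1.22 Å at the outset and 1.22 Å at the finish. C2-C6 is 1.50 Å at the outset, 1.48 Å at the top and 1.50 Å at the finish.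

Then the torsions, which trace the turn itself. The torsion O7-C2-N1-C4 is about 0° at the outset, 61° at the top and about 170° at the finish. The dihedral angle O7-C2-N1-C5 goes from about -160° at the outset to -65° at the top and to about -5° at the finish. C4 and C5 trade places: C4 is on the side of O7 at the outset, C5 at the finish. At the top both groups on N1 lean toward O7, one on each face of the carbonyl plane. Just one of the two paths over the top was computed. C6-C2 turns as well on the way. The twist about C6-C2 (zero when flat) goes from about 65° at the outset to about 0° at the top and to about 55° at the finish. OrbMol v2 aims to copy ωB97M-V with def2-TZVPD.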